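`COC[CH2:1][CH2:6][N+:2](C)(C)[CH2-:7]`

Two methyl groups sit on N2 and a methoxymethyl group sits on C1 in the reaction as drawn: `COC[CH2:1][CH2:6][N+:2](C)(C)[CH2-:7]>>C[N:2](C)[CH3:7].COC[CH:1]=[CH2:6]`. The step drawn here, read from left to right, is an alpha',beta elimination of a free ammonium ylide over five centres, the ylide carbon taking the beta hydrogen, giving an alkene and a tertiary amine. The left side is one molecule, an ammonium ylide with a formal plus charge on N2 and a formal minus charge on C7, the methylene carbon bonded to N2. C6 is a methylene carbon that links N2 to C1, and C1 carries H1 and one other hydrogen. The right side is two molecules. One is trimethylamine, `C[N:2](C)[CH3:7]`, where N2 is uncharged and C7 is a methyl carbon holding the former H1. The other is allyl methyl ether, `[CH2:6]=[CH:1]COC`, where C6 is the terminal methylene of the alkene and C1 is its inner alkene carbon. H1-C7 is the new bond. H1-C1 breaks, and C6-N2 breaks. C1-C6 rises to a double bond. A reaction energy is the difference between the separate, relaxed molecules of the two sides; the two levels differ in how the energy is computed, not in the structures: the geometries are those of B3LYP-D3(BJ)/def2-SVP; the energies are electronic, in the gas phase. This step's reaction energy reads -38.5 kcal/mol at B3LYP-D3(BJ)/def2-SVP and -39.5 kcal/mol at B3LYP-D3(BJ)/def2-TZVP: the reaction energy shifts by -1.0 kcal/mol. Within the class, over 35 counted steps, shifts run from -3.3 kcal/mol to -1.0 kcal/mol in eight cases of ten, with a median of -2.2 kcal/mol; this step, one of those counted, lies at the upper end of that span. Given a further step of the class, its reaction energy at B3LYP-D3(BJ)/def2-SVP less 2.2 kcal/mol stands for the one at B3LYP-D3(BJ)/def2-TZVP, give or take 1.2 kcal/mol, as far as that span reaches from the median; the margin is on the shift between the two levels alone, not on how accurate either level is; 1.2 kcal/mol of margin on a median of 2.2 kcal/mol is more than half: what carries to a further step is the direction of the shift more than its size. For this step the rule yields -38.5 kcal/mol less 2.2 kcal/mol, that is -40.7 kcal/mol, where B3LYP-D3(BJ)/def2-TZVP gives -39.5 kcal/mol, 1.2 kcal/mol away, inside the margin; taken over unchanged, the value at B3LYP-D3(BJ)/def2-SVP would lie 1.0 kcal/mol from the one at B3LYP-D3(BJ)/def2-TZVP: closer than the rule's estimate.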